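Which bonds change in `CO[C:6](=[CH2:9])[CH-:3][N+:8]#[C:2]C>>CO[C:6]1=[CH:3][N:8]=[C:2](C)[CH2:9]1`, and what does the step cost?

Let us begin with the groups. C6 carries the methoxy group and a double bond to the methylene end, C9. Next to it stands C3, with one hydrogen and a formal negative charge, joined to N8, which has a formal positive charge. N8 is triply bonded to C2, and C2 bears the methyl group.

Now compare the two sides. C2-C9 forms. The product is a five-membered ring. C3-C6 rises to a double bond and C6-C9 drops to a single bond. The drawn triple bond C2-N8 becomes a double bond, and C3-N8 is drawn single on both sides.

As drawn, from left to right, this step is a 1,5-electrocyclisation of a C-vinyl nitrile ylide.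

Charges are IAO charges and bond orders are Wiberg bond orders in the IAO basis, at B3LYP-D3(BJ)/def2-SVP.

How far has the new bond come at the saddle point? The optimised structure has C2-C9 at 2.49 Å at the transition state, and the closed ring has C2-C9 at 1.52 Å at the product end of the path. In bond order, the calculation gives a bond order of 0.29 for C2-C9 at the transition state, and C2-C9 stands at 23% of its change in bond order. The transition state is early, and the path has a single stage.

What about the chain linking the two ends? Along it we find a bond order of 1.25 for C3-C6 at the transition state, a bond order of 1.50 for C6-C9 and a bond order of 1.39 for C3-N8. At the nitrogen end of the new ring comes a bond order of 1.94 for C2-N8.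

What charge do the two ends of the new bond carry? The calculation places -0.37 e on C9 at the reactant end of the path, and -0.39 e on C9 at the transition state. On the other end it places -0.02 e on C2 at the reactant end of the path, and 0.06 e on C2 at the transition state.

Now for your question about the cost. Energies are given in electronic energy with zero-point energy at ωB97M-V/def2-TZVP//B3LYP-D3(BJ)/def2-SVP in the gas phase, unless something else is named, and a barrier is counted from the minimum at the reactant end of the path. Closing the ring takes a barrier of 9.0 kcal/mol in electronic energy with zero-point energy above the minimum at the reactant end of the path at ωB97M-V/def2-TZVP//B3LYP-D3(BJ)/def2-SVP in the gas phase.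

And where does the step end? The calculation arrives at a -50.2 kcal/mol reaction energy in electronic energy with zero-point energy between the minima at the two ends of the path at ωB97M-V/def2-TZVP//B3LYP-D3(BJ)/def2-SVP in the gas phase.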